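Start with the ledger of `Fc1ccccc1[C:3]#[N+:7][S-:5].C[C:1]#[C:9]C(F)(F)F>>C[c:1]1[c:3](-c2ccccc2F)[n:7][s:5][c:9]1C(F)(F)F`: C3-C1 and S5-C9 have to be made, and no bond has to be broken outright. C3-N7 and C1-C9 are drawn as triple bonds on the left, and in the product both are ring bonds. What else does the drawing commit us to? C3 carries the aryl ring, whose fluorine stands on the ring carbon next to the one joined to C3. N7 lies between C3 and S5, with a formal positive charge on N7 and a formal negative charge on S5. In the other reactant, C1 bears the methyl group and C9 the trifluoromethyl group. C3 becomes joined to C1 and S5 to C9, so a ring closes. The product as drawn holds a five-membered ring.

The step drawn here, read from left to right, is a 1,3-dipolar cycloaddition of a nitrile sulfide to an alkyne.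

The drawing ends there, and a careful reader has four things still to ask. How high is the barrier? Where on the path does the transition state lie? Do C3-C1 and S5-C9 change together or one after the other? And what energy separates the two ends of the path?

Any answer needs a convention. Energies are given in electronic energy at B3LYP-D3(BJ)/def2-SVP in the gas phase, unless something else is named, and a barrier is counted from the complex of the two partners. The same care is owed to the bonds, where by bond order is meant the Wiberg bond order in the IAO basis.

The atoms to watch are the pairs C3 and C1, S5 and C9. 1% into the stretch of the path in which the bonds change, the electronic energy at B3LYP-D3(BJ)/def2-SVP in the gas phase stands at 13.8 kcal/mol above the complex of the two partners; C3-C1 is 2.76 Å long (bond order 0.05), S5-C9 is 2.84 Å long (0.08).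

That is one place on the path, and the height of the maximum has to be asked for separately. The climb comes out as a barrier in electronic energy above the complex of the two partners at B3LYP-D3(BJ)/def2-SVP in the gas phase that comes to 17.6 kcal/mol, and beside it stands a barrier in electronic energy above the complex of the two partners at ωB97M-V/def2-TZVP//B3LYP-D3(BJ)/def2-SVP in the gas phase that comes to 18.7 kcal/mol.

A height alone leaves the place of the maximum open. Where does it stand? The transition state comes at 26% of the stretch of the path in which the bonds change. A position along the path still has to be read against the bonds themselves. Judged by how far the bond changes have come, the transition state is early.

How many stages does the change of the bonds take? Along the path the bonds change in one stage.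

That leaves the two new bonds compared with each other, and a sceptic wants this at more than one place. How do they stand at the saddle point? S5-C9 and C3-C1 are about equally far along at the transition state. And where along the stretch does each reach the middle of its change? C3-C1 is half changed at 50% of the stretch of the path in which the bonds change, and S5-C9 is half changed at 50% of that stretch.

Now go to the far side of the stretch and look again at the same two pairs of atoms, which are the ring's new links. 98% into the stretch of the path in which the bonds change, the electronic energy at B3LYP-D3(BJ)/def2-SVP in the gas phase stands at 51.9 kcal/mol below the complex of the two partners; C3-C1 is 1.49 Å long (bond order 1.16), S5-C9 is 1.86 Å long (1.08).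

At 98% of that stretch the path is not yet at its end: the energy there lies 16.5 kcal/mol above the minimum at the product end of the path. The step has a reaction energy in electronic energy between the minima at the two ends of the path at B3LYP-D3(BJ)/def2-SVP in the gas phase that comes to -68.4 kcal/mol. B3LYP-D3(BJ)/def2-SVP puts this step's reaction energy too high: on the same geometries ωB97M-V/def2-TZVP gives -78.8 kcal/mol.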